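The groups at the reacting atoms can be read directly from the drawing of the reaction, `CN(C)C(=O)[CH2:7][CH2:3][S@@:4](C)=[O:1]>>CN(C)C(=O)[CH:7]=[CH2:3].C[S:4][OH:1]`. The single molecule on the left is `CN(C)C(=O)[CH2:7][CH2:3][S@@:4](C)=[O:1]`. C7 carries the dimethylamide group through its carbonyl carbon, and it also bears H7, a second hydrogen and C3. C3 is a methylene carbon standing between C7 and S4. S4 is the sulfur of the sulfoxide: it bears C3, a methyl group and O1, and it is drawn as a stereocentre. No formal charge is drawn on any atom on either side. The right-hand side holds two molecules, `C=CC(=O)N(C)C` and `CSO`.

As drawn, from left to right, this step is a sulfoxide syn elimination.

In the reactant, O1 is linked to C7 only through S4 and C3, and H7 stands on C7, at the other end of that chain. Five bonds are listed for this one step. H7-C7 breaks. H7-O1 forms. C3-S4 breaks, and this separates the sulfur-bearing fragment from the carbon chain. C7-C3 rises to a double bond. The sulfur-oxygen link remains throughout, drawn double on the left and single on the right. The dimethylamide group and the methyl group on sulfur appear nowhere among the listed changes.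

On the right, C3 is a terminal methylene, and C7 bears the dimethylamide group and one hydrogen. The second product is methanesulfenic acid, in which S4 bears only its methyl group and O1, O1 bears the former H7, and the stereocentre of the reactant is gone. In the transition state, the amide carbonyl group is s-cis to the forming C7-C3 double bond.

Counted from the reactant at its lowest located minimum; in this class one molecule passes through the saddle point; all at B3LYP-D3(BJ)/def2-SVP, geometries and harmonic frequencies too, as an ideal gas at 298.15 K and 1 atm. The Gibbs free energy of activation is the electronic barrier plus the changes in zero-point energy and thermal enthalpy, plus the entropy term, which is minus the temperature times the change in entropy. A correction of -4.3 kcal/mol leads from 19.0 kcal/mol in electronic energy to 14.7 kcal/mol in free energy. By itself the entropy term is -0.3 kcal/mol: on one molecule's way to the saddle point, translation and nearly all rotation stay as they were. Over 66 counted reactions of the class: a median of -4.0 kcal/mol, -4.8 kcal/mol to -3.1 kcal/mol for four in five; here it lies inside that range. What to try on a further reaction of the class: take off 4.0 kcal/mol, allow a margin of 0.9 kcal/mol; at least four cases in five stayed inside that. Here: 19.0 kcal/mol less 4.0 kcal/mol leaves 15.0 kcal/mol, against 14.7 kcal/mol computed: 0.3 kcal/mol apart, inside the margin.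

How often such an estimate holds was counted on some computed cases of the class; for further cases it may hold less often.

The def2-SVP basis is too small for the bonds of oxidised sulfur. With the geometries unchanged, a better level, ωB97M-V/def2-TZVP, gives this step an electronic barrier of 28.3 kcal/mol.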